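The bonds to make and break stand in `C[C:1]1=[C:6](O)[C:7](=[O:8])[O:2]C1>>C[C:1]1([C:6](O)=[C:7]=[O:8])C[O:2]1`: C1-O2 is made, C7-O2 is broken. A carbon-oxygen bond forms, a carbon-oxygen bond breaks, a carbon-carbon single bond becomes a double bond and a carbon-carbon double bond becomes a single bond: this step and the other members of its class, steps that start from one molecule, taken from two public data sets and computed anew, share this pattern of bonds. In the steps of one class the same bonds change and the same ones share an atom; the members have at most 10 non-hydrogen atoms.

The reactant is a five-membered unsaturated lactone, and the product is an isomer of it. The lactone ring runs through C1, C6, C7, O2 and an unlabelled methylene carbon that closes back onto C1. C1 bears a methyl group and is double-bonded to C6. C6 bears a hydroxyl group. C7 is the carbonyl carbon, with O8 as its carbonyl oxygen and O2 as the ester oxygen of the ring. C7-O2 breaks, which opens the lactone ring, and C1-O2 forms. C6-C1 drops to a single bond and C7-C6 rises to a double bond. The product is an epoxide carrying a hydroxyketene side chain: the new three-membered ring holds C1, O2 and the methylene carbon; C1 now bears the methyl group and the side chain through C6; C6 bears the hydroxyl group and is double-bonded to C7; and C7 ends the chain as a ketene carbon with O8 on it.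

Counted from the minimum at the reactant end of the path: electronic energies, gas phase, geometries from B3LYP-D3(BJ)/def2-SVP throughout. From B3LYP-D3(BJ)/def2-SVP to ωB97M-V/def2-TZVP this step's barrier goes from 86.2 kcal/mol to 88.0 kcal/mol: by +1.8 kcal/mol. Its class, 302 steps computed alike, has a median of +0.7 kcal/mol for that change, with eight of ten from -1.5 kcal/mol to +4.4 kcal/mol: this step lies inside that span. A median move of +0.7 kcal/mol is less than the scatter around it: the allowance counts for more than the median; what carries over to a next step computed alike is the barrier at B3LYP-D3(BJ)/def2-SVP plus the class's median, with an allowance of 3.7 kcal/mol, as an estimate of the barrier at ωB97M-V/def2-TZVP: the sum lay that near in eight of ten or more of the steps counted. If nothing is added, this step's barrier at B3LYP-D3(BJ)/def2-SVP is 1.8 kcal/mol off the one at ωB97M-V/def2-TZVP; adding the median gives 86.9 kcal/mol and leaves 1.1 kcal/mol: within the allowance. This step is one of the 302 steps counted.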